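Notes to self on the cycloaddition `Cl[C:2]([CH:8]=[CH2:5])=[CH2:7].O=C1C[C:9](=[CH2:3])C(=O)O1>>O=C1C[C@@:9]2(C(=O)O1)[CH2:5][CH:8]=[C:2](Cl)[CH2:7][CH2:3]2`. Start from the drawings. The diene `[CH2:5]=[CH:8][C:2](=[CH2:7])Cl` carries chlorine on C2, an inner carbon; C5 and C7 are its unsubstituted methylene ends, and C8 bears only hydrogen. The partner `[CH2:3]=[C:9]1CC(=O)OC1=O` is a five-membered cyclic anhydride with a methylene group, C3, attached outside the ring at C9. C9 sits next to one carbonyl carbon and next to the ring methylene.

What has to happen: C5-C9 forms and C7-C3 forms. C5-C8, C2-C7 and C9-C3 each drop to a single bond, while C8-C2 rises to a double bond. C9 ends up shared by the anhydride ring and the new cyclohexene ring, so the product `O=C1C[C@:9]2([CH2:5][CH:8]=[C:2](Cl)[CH2:7][CH2:3]2)C(=O)O1` is a spiro compound, with chlorine still on C2 at the new double bond. At the saddle point the reacting atoms form a ring of six atoms, and the approach is endo.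

The saddle point and the minima on both sides were optimised at B3LYP-D3(BJ)/def2-SVP; every other level is a single point on those geometries. How high is the barrier at each level? How much energy does the reaction set free at each? By how much does each other level move the barrier against the geometry's own level?

Convention before any energy: barriers are counted from the separated molecules; unless something else is named they are given in electronic energy, in the gas phase, at B3LYP-D3(BJ)/def2-SVP.

Barriers across all six levels in a row: the barrier in electronic energy above the separated molecules in the gas phase, always with the saddle point and the minima on both sides as optimised at B3LYP-D3(BJ)/def2-SVP, comes to 9.3 kcal/mol at B3LYP-D3(BJ)/def2-SVP, 18.8 kcal/mol at B3LYP/6-31G(d), 12.6 kcal/mol at M06-2X/6-31G(d), 10.1 kcal/mol at PBE0-D3(BJ)/def2-TZVP, 13.6 kcal/mol at ωB97X-D/def2-SVP and 16.8 kcal/mol at ωB97X-D/def2-TZVP.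

Reaction energies next, same order of levels. At the geometry's own level I have a reaction energy in electronic energy between the separate, relaxed molecules of the two sides at B3LYP-D3(BJ)/def2-SVP in the gas phase that comes to -46.1 kcal/mol. Next comes a reaction energy in electronic energy between the separate, relaxed molecules of the two sides at B3LYP/6-31G(d)//B3LYP-D3(BJ)/def2-SVP in the gas phase that comes to -37.2 kcal/mol. Then there is a reaction energy in electronic energy between the separate, relaxed molecules of the two sides at M06-2X/6-31G(d)//B3LYP-D3(BJ)/def2-SVP in the gas phase that comes to -51.8 kcal/mol. After that stands a reaction energy in electronic energy between the separate, relaxed molecules of the two sides at PBE0-D3(BJ)/def2-TZVP//B3LYP-D3(BJ)/def2-SVP in the gas phase that comes to -50.0 kcal/mol. The two remaining single points yield a reaction energy in electronic energy between the separate, relaxed molecules of the two sides at ωB97X-D/def2-SVP//B3LYP-D3(BJ)/def2-SVP in the gas phase that comes to -53.9 kcal/mol and a reaction energy in electronic energy between the separate, relaxed molecules of the two sides at ωB97X-D/def2-TZVP//B3LYP-D3(BJ)/def2-SVP in the gas phase that comes to -46.6 kcal/mol.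

Now the shifts of the barrier, level by level. Going from B3LYP-D3(BJ)/def2-SVP to B3LYP/6-31G(d)//B3LYP-D3(BJ)/def2-SVP, in electronic energy in the gas phase, raises the barrier, counted from the separated molecules, by 9.5 kcal/mol. Going from B3LYP-D3(BJ)/def2-SVP to M06-2X/6-31G(d)//B3LYP-D3(BJ)/def2-SVP, in electronic energy in the gas phase, raises the barrier, counted from the separated molecules, by 3.3 kcal/mol. Going from B3LYP-D3(BJ)/def2-SVP to PBE0-D3(BJ)/def2-TZVP//B3LYP-D3(BJ)/def2-SVP, in electronic energy in the gas phase, moves the barrier, counted from the separated molecules, by 0.9 kcal/mol, which counts as about the same. Going from B3LYP-D3(BJ)/def2-SVP to ωB97X-D/def2-SVP//B3LYP-D3(BJ)/def2-SVP, in electronic energy in the gas phase, raises the barrier, counted from the separated molecules, by 4.3 kcal/mol. Going from B3LYP-D3(BJ)/def2-SVP to ωB97X-D/def2-TZVP//B3LYP-D3(BJ)/def2-SVP, in electronic energy in the gas phase, raises the barrier, counted from the separated molecules, by 7.5 kcal/mol.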